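The question is how high the barrier of the step `O=[C:4]=[C:7](F)F.CCC[C:1]#[C:5]C(F)(F)F>>CCC[C:1]1=[C:5](C(F)(F)F)[C:4](=O)[C:7]1(F)F` lies and how far that number differs from level to level.

The structures come first. C7 carries two fluorine atoms, and its neighbour C4 carries the doubly bonded oxygen. On the alkyne, C1 bears the propyl chain and C5 bears the trifluoromethyl group. Two bonds form, C7-C1 and C4-C5. C7 is joined to C1 and C4 to C5, so a ring of four carbon atoms closes. C7-C4 drops to a single bond. C5-C1, drawn triple in the alkyne, stands double in the ring. The step drawn here, read from left to right, is a [2+2] cycloaddition of a ketene with an alkyne to a cyclobutenone.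

The saddle point and the minima on both sides were optimised at B3LYP-D3(BJ)/def2-SVP, and every other level here is a single point on those geometries. Three questions stay open. How high is the barrier at the geometry's own level? What reaction energy stands beside it? What does each single point give for this saddle point, and what shift does it carry?

Unless something else is named, an energy here is an electronic energy at B3LYP-D3(BJ)/def2-SVP in the gas phase and a barrier is counted from the separated molecules. The step faces a barrier of 2.0 kcal/mol above the separated molecules, in electronic energy at B3LYP-D3(BJ)/def2-SVP in the gas phase. Between its two sides the calculation finds a -75.8 kcal/mol reaction energy between the separate, relaxed molecules of the two sides, in electronic energy at B3LYP-D3(BJ)/def2-SVP in the gas phase.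

Now the single points, beginning with B3LYP/6-31G(d). This single point yields a barrier of 6.9 kcal/mol above the separated molecules, in electronic energy at B3LYP/6-31G(d)//B3LYP-D3(BJ)/def2-SVP in the gas phase. For the two sides of the step it returns a -71.1 kcal/mol reaction energy between the separate, relaxed molecules of the two sides, in electronic energy at B3LYP/6-31G(d)//B3LYP-D3(BJ)/def2-SVP in the gas phase. As for the shift, in electronic energy in the gas phase, the change from B3LYP-D3(BJ)/def2-SVP to B3LYP/6-31G(d)//B3LYP-D3(BJ)/def2-SVP raises the barrier, counted from the separated molecules, by 4.9 kcal/mol.

The next two levels use one functional with two basis sets, M06-2X/6-31G(d) and then M06-2X/6-311+G(d,p). The first of the pair comes to a barrier of 3.7 kcal/mol above the separated molecules, in electronic energy at M06-2X/6-31G(d)//B3LYP-D3(BJ)/def2-SVP in the gas phase. The two sides of the step are separated by a -78.0 kcal/mol reaction energy between the separate, relaxed molecules of the two sides, in electronic energy at M06-2X/6-31G(d)//B3LYP-D3(BJ)/def2-SVP in the gas phase. On the shift, in electronic energy in the gas phase, the change from B3LYP-D3(BJ)/def2-SVP to M06-2X/6-31G(d)//B3LYP-D3(BJ)/def2-SVP raises the barrier, counted from the separated molecules, by 1.7 kcal/mol.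

The second of the pair comes to a barrier of 6.4 kcal/mol above the separated molecules, in electronic energy at M06-2X/6-311+G(d,p)//B3LYP-D3(BJ)/def2-SVP in the gas phase. Its figure for the whole step is a -73.0 kcal/mol reaction energy between the separate, relaxed molecules of the two sides, in electronic energy at M06-2X/6-311+G(d,p)//B3LYP-D3(BJ)/def2-SVP in the gas phase. Here, in electronic energy in the gas phase, the change from B3LYP-D3(BJ)/def2-SVP to M06-2X/6-311+G(d,p)//B3LYP-D3(BJ)/def2-SVP raises the barrier, counted from the separated molecules, by 4.4 kcal/mol.

Two further functionals remain, each with a basis set of its own. The single point at ωB97X-D/6-311+G(d,p) yields a barrier of 7.7 kcal/mol above the separated molecules, in electronic energy at ωB97X-D/6-311+G(d,p)//B3LYP-D3(BJ)/def2-SVP in the gas phase. For the whole step it returns a -76.8 kcal/mol reaction energy between the separate, relaxed molecules of the two sides, in electronic energy at ωB97X-D/6-311+G(d,p)//B3LYP-D3(BJ)/def2-SVP in the gas phase. In this case, in electronic energy in the gas phase, the change from B3LYP-D3(BJ)/def2-SVP to ωB97X-D/6-311+G(d,p)//B3LYP-D3(BJ)/def2-SVP raises the barrier, counted from the separated molecules, by 5.7 kcal/mol.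

Last stands PBE0-D3(BJ)/def2-TZVP, whose single point comes to a barrier of 3.6 kcal/mol above the separated molecules, in electronic energy at PBE0-D3(BJ)/def2-TZVP//B3LYP-D3(BJ)/def2-SVP in the gas phase. Its figure for the two sides of the step is a -78.2 kcal/mol reaction energy between the separate, relaxed molecules of the two sides, in electronic energy at PBE0-D3(BJ)/def2-TZVP//B3LYP-D3(BJ)/def2-SVP in the gas phase. For this final level, in electronic energy in the gas phase, the change from B3LYP-D3(BJ)/def2-SVP to PBE0-D3(BJ)/def2-TZVP//B3LYP-D3(BJ)/def2-SVP raises the barrier, counted from the separated molecules, by 1.6 kcal/mol.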